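`O=C1CC[N+:9](=[CH2:4])[N-:1]1.C1CC1[N:2]=[CH2:6]`

The bonds we have to make are C4-C6 and N1-N2, and the board shows them in `O=C1CC[N+:9](=[CH2:4])[N-:1]1.C1CC1[N:2]=[CH2:6]>>O=C1CC[N:9]2[CH2:4][CH2:6][N:2](C3CC3)[N:1]12`. No bond breaks outright in the drawing; C4-N9 drops to a single bond and C6-N2 drops to a single bond. Let us walk round the two partners. One is a five-membered ring holding a carbonyl group, with N1 formally negative beside the carbonyl carbon, N9 formally positive, and the methylene end C4 doubly bonded to N9. The other carries the methylene end C6 on N2, and N2 bears the cyclopropyl group. Pair the ends up: C4 meets C6, N1 meets N2, and the reacting atoms form a ring of five atoms.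

The step drawn here, read from left to right, is a 1,3-dipolar cycloaddition of an azomethine imine to an imine. This way round is computed here as a rival to the other one; whether partners of these two kinds take it in an experiment is not said here.

We have three questions on the board. How high is the saddle point of this step? Does that height stay put when we change the energy method on fixed structures? And where does the step come to rest?

Before we write an energy down, the level is ωB97M-V/def2-TZVP//B3LYP-D3(BJ)/def2-SVP in the gas phase and the energies are given in electronic energy, unless something else is named; a barrier is counted from the separated molecules. For the exo saddle point, the calculation arrives at a barrier in electronic energy above the separated molecules at ωB97M-V/def2-TZVP//B3LYP-D3(BJ)/def2-SVP in the gas phase that comes to 16.2 kcal/mol.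

Now we hold those structures still, let the energy method change, and put the entries in a row. The barrier in electronic energy above the separated molecules in the gas phase, always with the saddle point and the minima on both sides as optimised at B3LYP-D3(BJ)/def2-SVP, comes to 9.1 kcal/mol at B3LYP-D3(BJ)/def2-SVP, 17.4 kcal/mol at M06-2X/def2-TZVP, 11.9 kcal/mol at PBE0-D3(BJ)/def2-TZVP and 16.2 kcal/mol at ωB97M-V/def2-TZVP. Each entry can be set against the one from the level that made the geometries. In electronic energy in the gas phase, the change from B3LYP-D3(BJ)/def2-SVP to M06-2X/def2-TZVP//B3LYP-D3(BJ)/def2-SVP raises the barrier, counted from the separated molecules, by 8.3 kcal/mol. Alongside it, in electronic energy in the gas phase, the change from B3LYP-D3(BJ)/def2-SVP to PBE0-D3(BJ)/def2-TZVP//B3LYP-D3(BJ)/def2-SVP raises the barrier, counted from the separated molecules, by 2.8 kcal/mol.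

That leaves the question of where the step ends. On the right of the board stands `O=C1CC[N:9]2[CH2:4][CH2:6][N:2](C3CC3)[N:1]12`, two five-membered rings sharing the N9-N1 bond, with three nitrogens in a row, N9, N1 and N2, and no formal charge left. We write down a reaction energy in electronic energy between the minima at the two ends of the path at B3LYP-D3(BJ)/def2-SVP in the gas phase that comes to -6.6 kcal/mol. We add a reaction energy in electronic energy between the minima at the two ends of the path at ωB97M-V/def2-TZVP//B3LYP-D3(BJ)/def2-SVP in the gas phase that comes to -11.5 kcal/mol.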